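`CC(C)CC[S:5]C.C[C:8](=[O:1])[O:4][OH:2]`

Which bonds have to be made and broken between S5, O2, H2, O1, O4 and C8 is read off the labelled reaction `CC(C)CC[S:5]C.C[C:8](=[O:1])[O:4][OH:2]>>CC(C)CC[S@@:5](C)=[O:2].C[C:8]([OH:1])=[O:4]`. The step drawn here, read from left to right, is an oxidation of a sulfide or thiophene at sulfur by a peracid. The sulfide on the left has S5 as its one heteroatom. S5 bears two carbon groups through single bonds: a methyl group and an isopentyl chain, whose branch point lies two methylene units away from sulfur. The peracid is peracetic acid. Its C8 bears a methyl group, a double bond to O1 and a single bond to O4; O4 is joined to O2, and O2 carries H2. Two new bonds form: S5-O2 joins the sulfur of the sulfide to the terminal oxygen of the peracid, and H2-O1 places the hydrogen on the carbonyl oxygen. Two bonds are lost: O2-O4 breaks, which separates O2 from the acyl part, and O2-H2 breaks, which takes the hydrogen off O2. Within the acyl part, O4-C8 rises to a double bond and C8-O1 drops to a single bond, so the carbon-oxygen double bond has changed places from O1 to O4. No bond to carbon is made or broken at S5, and C8 keeps its methyl group. New on the right are a sulfoxide, in which S5 bears a double bond to O2 and is drawn with one defined configuration, and acetic acid, in which O1 bears the former H2 and O4 is the carbonyl oxygen. Gas phase, electronic energies, barriers from the separated molecules; the geometries come from B3LYP-D3(BJ)/def2-SVP. At B3LYP-D3(BJ)/def2-SVP this step's barrier is 4.2 kcal/mol, at ωB97M-V/def2-TZVP 15.5 kcal/mol: a move by +11.3 kcal/mol. In its class, 68 steps computed alike, the same change comes to +10.6 kcal/mol in the median and to between +9.8 kcal/mol and +12.3 kcal/mol in eight of ten: this step lies inside that span. A next step of this class computed alike: its barrier at B3LYP-D3(BJ)/def2-SVP plus the class's median, give or take 1.7 kcal/mol, is what to expect at ωB97M-V/def2-TZVP: it held in eight of ten or more of these steps. This step's own sum, 14.8 kcal/mol, misses its barrier at ωB97M-V/def2-TZVP by 0.7 kcal/mol: within the allowance; taken as it is, the barrier at B3LYP-D3(BJ)/def2-SVP misses that at ωB97M-V/def2-TZVP by 11.3 kcal/mol; this step is one of the 68 steps counted.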